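I start at the reactant end, with every bond still as drawn. One partner is `C[C:9](C)=[CH:6]O`. In it C9 carries two methyl groups and is doubly bonded to C6, and C6 carries the hydroxyl group. The other partner is `[H]/N=[CH:7]/[NH2:2]`. Here C7 sits between an imine nitrogen and the amino nitrogen N2. The product is `[H]/N=[CH:7]/[CH:6](O)[C:9](C)(C)[NH2:2]`.

I compare the two sides atom by atom. C6-C7 forms. C9-N2 forms. N2-C7 breaks. C9-C6 drops to a single bond. So the amino group leaves C7 and ends on C9, while C7 takes C6 in exchange. The reacting atoms C6, C7, N2 and C9 form a ring of four atoms at the transition state.

Now my questions. How high is the barrier? Where on the path does the transition state lie? Does the old bond N2-C7 give way while the new bonds close, or at another time? Does the path run through in one go?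

Before any number, two conventions. For the energies, energies are given in electronic energy at B3LYP-D3(BJ)/def2-SVP in the gas phase, unless something else is named, and a barrier is counted from the complex of the two partners. For the bonds, the bond orders are of Wiberg's kind, in the IAO basis.

I walk forward from the reactant side. I stop at a point near the start of the stretch and look at the three distances in the ring. The calculation finds that 26% into the stretch of the path in which the bonds change, the electronic energy at B3LYP-D3(BJ)/def2-SVP in the gas phase stands at 51.7 kcal/mol above the complex of the two partners; C6-C7 is 2.04 Å long (bond order 0.27), C9-N2 is 2.34 Å long (0.05), N2-C7 is 1.45 Å long (1.00).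

Next I want the top of the path. As for its place, the transition state lies at 45% of the stretch of the path in which the bonds change. By the measure of the bonds, judged by how far the bond changes have come, the transition state is central. The height there is a barrier in electronic energy above the complex of the two partners at B3LYP-D3(BJ)/def2-SVP in the gas phase that comes to 64.0 kcal/mol. On the same geometries the second level yields a barrier in electronic energy above the complex of the two partners at ωB97M-V/def2-TZVP//B3LYP-D3(BJ)/def2-SVP in the gas phase that comes to 63.5 kcal/mol.

At the top I ask how the new carbon-carbon bond stands against the old carbon-nitrogen bond. In the computed bond orders, C6-C7 is further along than N2-C7 at the transition state.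

Now the far side of the top. What I look at next is the amino nitrogen N2, which is held between C9 and C7. I stop again on the descent, where 75% into the stretch of the path in which the bonds change, the electronic energy at B3LYP-D3(BJ)/def2-SVP in the gas phase stands at 42.6 kcal/mol above the complex of the two partners; C6-C7 is 1.59 Å long (bond order 0.88), C9-N2 is 1.53 Å long (0.91), N2-C7 is 1.71 Å long (0.58).

That leaves the question of sequence. For the carbon-carbon bond against the breaking bond, along the path C6-C7 changes before N2-C7. For the two bonds at the amino nitrogen, along the path N2-C7 lags behind C9-N2. And as to the shape of the whole, the path runs in one stage.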